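In `C=[C:5]([C:6](C)=O)/[CH:9]=[N:8]/N>>C=[C:5]=[CH:9][N:8](N)[C:6](C)=O`, C6-N8 forms. In the same step C6-C5 breaks. A class here gathers steps in which the same bonds change; in this step a carbon-nitrogen bond forms, a carbon-carbon bond breaks, a carbon-carbon single bond becomes a double bond and a carbon-nitrogen double bond becomes a single bond; its fellow members are steps that start from one molecule, from a public data set, recomputed here. In the steps of one class the same bonds change and the same ones share an atom; the members have at most 10 non-hydrogen atoms. The reactant is an open-chain, uncharged molecule of eight non-hydrogen atoms, with no ring. C5 is its branching point: it carries a terminal methylene group through a double bond, the acetyl group through C6, and C9. C6 is the carbonyl carbon of that acetyl group, with its oxygen and a methyl group attached. C9 bears one hydrogen and a double bond to N8, and N8 bears an amino group, so that C9, N8 and the amino nitrogen make up a hydrazone unit. Of the other two bonds, C5-C9 rises to a double bond and C9-N8 drops to a single bond. At the saddle point the reacting atoms C5, C6, N8 and C9 form a ring of four atoms. New in the product is an allene, with C5 between two double bonds, to the methylene carbon and to C9. N8 now bears C6, C9 and the amino nitrogen through three single bonds, and the carbonyl group at C6 is part of an amide. The two barriers told here count from the minimum at the reactant end of the path; in this class one molecule passes through the saddle point; all at B3LYP-D3(BJ)/def2-SVP in the gas phase, the geometries and harmonic frequencies too. At absolute zero the vibrations still hold energy, the zero-point energy; its change up to the saddle point corrects the electronic barrier. A correction of -1.9 kcal/mol leads from this step's barrier of 63.7 kcal/mol in electronic energy to 61.8 kcal/mol with zero-point energy. 281 steps counted for the class: a median correction of -2.1 kcal/mol, four in five between -3.2 kcal/mol and -1.4 kcal/mol; this step's correction lies inside that range. To estimate a further step of this class, take 2.1 kcal/mol off its electronic barrier and expect to be within 1.1 kcal/mol, as for at least four in five counted steps. Applied here the rule yields 61.6 kcal/mol, the calculation 61.8 kcal/mol; that leaves 0.2 kcal/mol, which is inside the margin.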